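`C/[N:1]=[N+:9](\C)[N-:8]C(=O)C(F)(F)F.CC(=O)[C:4]#[CH:7]`

The bonds N1-C7 and N8-C4 have to be made, and no bond has to be broken outright, in the reaction as drawn: `C/[N:1]=[N+:9](\C)[N-:8]C(=O)C(F)(F)F.CC(=O)[C:4]#[CH:7]>>CC(=O)[C:4]1=[CH:7][N:1](C)[N:9](C)[N:8]1C(=O)C(F)(F)F`. The step drawn here, read from left to right, is a 1,3-dipolar cycloaddition of an azimine to an alkyne. On the left stand two molecules. The azimine `C/[N:1]=[N+:9](\C)[N-:8]C(=O)C(F)(F)F` is an open chain of three nitrogens, N1, N9 and N8. N1 carries a methyl group and a double bond to N9; N9 carries a second methyl group, a formal positive charge and a single bond to N8; N8 carries a formal negative charge and a trifluoroacetyl group, attached through its carbonyl carbon. The alkyne `[CH:7]#[C:4]C(C)=O` has its triple bond between C4 and C7: C4 carries an acetyl group, attached through its carbonyl carbon, and C7 carries one hydrogen. On the right stands one molecule, `CC(=O)[C:4]1=[CH:7][N:1](C)[N:9](C)[N:8]1C(=O)C(F)(F)F`, a neutral five-membered ring of three nitrogens and two carbons, running N1, N9, N8, C4, C7 and back to N1. In it N1-N9 drops to a single bond, and C7-C4 drops to a double bond, the one multiple bond of the ring. Both formal charges are gone from the drawing. The drawing pairs the methyl end of the chain with the hydrogen-bearing alkyne carbon, and the trifluoroacetyl end of the chain with the acetyl-bearing one. The energies are electronic, in the gas phase; reaction energies are differences between the separate, relaxed molecules of the two sides; the geometries come from B3LYP-D3(BJ)/def2-SVP and stay the same at both levels. At B3LYP/def2-SVP this step's reaction energy is -61.5 kcal/mol; at B3LYP-D3(BJ)/def2-SVP it is -70.3 kcal/mol; that is a shift of -8.8 kcal/mol. Over 413 counted steps of this class, the shift has its median at -8.1 kcal/mol; -9.8 kcal/mol to -6.8 kcal/mol holds eight of ten; this step is among those counted and lies inside that span. As to a further step of the class, take 8.1 kcal/mol off its reaction energy at B3LYP/def2-SVP to estimate the one at B3LYP-D3(BJ)/def2-SVP, allowing 1.7 kcal/mol, as far as that span reaches from the median; that margin is on the change of level alone. This step by the rule: -61.5 kcal/mol less 8.1 kcal/mol comes to -69.6 kcal/mol; the calculation at B3LYP-D3(BJ)/def2-SVP has -70.3 kcal/mol, 0.7 kcal/mol away, inside the margin. On the same geometries the more reliable ωB97M-V/def2-TZVP gives this step a reaction energy of -65.6 kcal/mol.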